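The bonds to be made in `C/[N:6]=[N+:7](\C)[N-:5]C(=O)C(F)(F)F.C1CC1[C:8]#[CH:3]>>C[N:6]1[N:7](C)[N:5](C(=O)C(F)(F)F)[C:8](C2CC2)=[CH:3]1` are N6-C3 and N5-C8. None has to be broken outright: N6-N7 drops to a single bond, and C3-C8 goes from a triple bond to the double bond of the product. As drawn, from left to right, this step is a 1,3-dipolar cycloaddition of an azimine to an alkyne.

The three-nitrogen chain runs N6, N7, N5. N6 and N7 each carry a methyl group, N7 bears the formal positive charge, and N5 bears the formal negative charge and the trifluoroacetyl group. The alkyne has its cyclopropyl group on C8, and C3 is the terminal carbon with one hydrogen. N6 meets C3 and N5 meets C8, so the cyclopropyl group ends up next to the acylated nitrogen. The product ring holds N6, N7, N5, C8 and C3, five atoms in all.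

The saddle point and the minima on both sides were optimised at B3LYP-D3(BJ)/def2-SVP, and at the saddle point the reacting atoms form a ring of five atoms. Every other level here is a single point on those geometries. How high is the barrier at each level, and how far does the figure differ from one level to the next?

Unless something else is named, an energy here is an electronic energy at B3LYP-D3(BJ)/def2-SVP in the gas phase, and a barrier is counted from the separated molecules. For this saddle point the calculation gives a 5.6 kcal/mol barrier in electronic energy above the separated molecules at B3LYP-D3(BJ)/def2-SVP in the gas phase. A single point with the same functional on another basis set yields an 11.5 kcal/mol barrier in electronic energy above the separated molecules at B3LYP-D3(BJ)/def2-TZVP//B3LYP-D3(BJ)/def2-SVP in the gas phase. A second single point, with another functional on that same basis set, yields a 12.3 kcal/mol barrier in electronic energy above the separated molecules at ωB97M-V/def2-TZVP//B3LYP-D3(BJ)/def2-SVP in the gas phase.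

Now the two sides of the step, taken as separate molecules. On the optimised structures the step carries a reaction energy of -64.7 kcal/mol in electronic energy between the separate, relaxed molecules of the two sides at B3LYP-D3(BJ)/def2-SVP in the gas phase. The first single point has a reaction energy of -53.2 kcal/mol in electronic energy between the separate, relaxed molecules of the two sides at B3LYP-D3(BJ)/def2-TZVP//B3LYP-D3(BJ)/def2-SVP in the gas phase. The second has a reaction energy of -62.0 kcal/mol in electronic energy between the separate, relaxed molecules of the two sides at ωB97M-V/def2-TZVP//B3LYP-D3(BJ)/def2-SVP in the gas phase.

How large is each difference from the barrier at the level of the geometry? Taking the levels in the same order, in electronic energy in the gas phase, the change from B3LYP-D3(BJ)/def2-SVP to B3LYP-D3(BJ)/def2-TZVP//B3LYP-D3(BJ)/def2-SVP raises the barrier, counted from the separated molecules, by 5.9 kcal/mol. For the second single point, in electronic energy in the gas phase, the change from B3LYP-D3(BJ)/def2-SVP to ωB97M-V/def2-TZVP//B3LYP-D3(BJ)/def2-SVP raises the barrier, counted from the separated molecules, by 6.7 kcal/mol.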